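Let us put two molecules on the board, `[CH:4]#[N+:8][NH-:7]` and `C[C:1](C)=[CH:2]CC#N`, and leave them there for both paths. The chain molecule has three heavy atoms in a row: C4 at one end, triple-bonded to N8, which carries the formal positive charge, and N7 at the other end, which carries a hydrogen and the formal negative charge. The other molecule has a carbon-carbon double bond between C1 and C2. C1 bears two methyl groups; C2 bears one hydrogen and a methylene carrying the cyano group.

The chain has two ends and the double bond has two carbons, and that gives us the fork: two ways to pair them. One pairing puts N7 on C1 and C4 on C2: `[CH:4]#[N+:8][NH-:7].C[C:1](C)=[CH:2]CC#N>>C[C:1]1(C)[NH:7][N:8]=[CH:4][C@@H:2]1CC#N`. We call it the methyl-bearing carbon at nitrogen path. The other pairing puts C4 on C1 and N7 on C2: `[CH:4]#[N+:8][NH-:7].C[C:1](C)=[CH:2]CC#N>>C[C:1]1(C)[CH:4]=[N:8][NH:7][C@H:2]1CC#N`. That is the methyl-bearing carbon at carbon path.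

Each path forms two bonds. On the methyl-bearing carbon at nitrogen path they are C4-C2 and N7-C1; on the methyl-bearing carbon at carbon path they are C4-C1 and N7-C2. In both, the bond between C1 and C2 drops to a single bond, and C4-N8, triple on the left of the arrow, is drawn double on the right. Both products are five-membered rings holding C1, C2, C4, N8 and N7, with the hydrogen still on N7. The rings differ in what stands next to what: in `C[C:1]1(C)[NH:7][N:8]=[CH:4][C@@H:2]1CC#N` the carbon with the two methyl groups is bonded to N7, and in `C[C:1]1(C)[CH:4]=[N:8][NH:7][C@H:2]1CC#N` it is bonded to C4.

By bond order is meant the Wiberg bond order in the IAO basis, by charge the IAO charge, at B3LYP-D3(BJ)/def2-SVP. With that agreed, we have four questions. How far have the new bonds come at each transition state? How high is each barrier? Do the two products lie apart in energy? And what charges do the reacting atoms carry at each transition state?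

At each transition state the reacting atoms form a ring of five atoms. We begin on the methyl-bearing carbon at nitrogen path, with its two new bonds. C4-C2 stands at 28% of its change in bond order at the transition state of the methyl-bearing carbon at nitrogen path, and N7-C1 stands at 23% of its change in bond order. Now the same look at the methyl-bearing carbon at carbon path. C4-C1 stands at 30% of its change in bond order at the transition state of the methyl-bearing carbon at carbon path, and N7-C2 stands at 24% of its change in bond order. As for where these saddle points stand on their paths, the transition state is early in both paths.

Now the heights, the question we have held back. What follows is electronic energy at ωB97M-V/def2-TZVP on geometries from B3LYP-D3(BJ)/def2-SVP in the gas phase, with each barrier counted from the separated molecules, wherever nothing else is named. On the board, the barrier in electronic energy above the separated molecules at ωB97M-V/def2-TZVP//B3LYP-D3(BJ)/def2-SVP in the gas phase on the methyl-bearing carbon at nitrogen path, 8.5 kcal/mol, and that on the methyl-bearing carbon at carbon path, 9.4 kcal/mol, are about the same. As a single gap, the barrier in electronic energy above the separated molecules at ωB97M-V/def2-TZVP//B3LYP-D3(BJ)/def2-SVP in the gas phase of the methyl-bearing carbon at carbon path and that of the methyl-bearing carbon at nitrogen path lie 0.9 kcal/mol apart, which counts as about the same. On the fork itself, the methyl-bearing carbon at nitrogen path and the methyl-bearing carbon at carbon path lie too close to name a winner.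

The products next. Each ring holds its new pair of bonds, and each counts back to the two molecules we started with. The reaction energy in electronic energy between the separate, relaxed molecules of the two sides at ωB97M-V/def2-TZVP//B3LYP-D3(BJ)/def2-SVP in the gas phase on the methyl-bearing carbon at nitrogen path, -68.9 kcal/mol, and that on the methyl-bearing carbon at carbon path, -68.4 kcal/mol, are about the same.

Back to the transition states, and to the atoms. C4 and N7 are the ends of the chain, and each meets a different carbon on each path. The two paths are about the same in the charge on C4 and the charge on N7, all at the transition state. Our attention moves to C1 and C2, where the pairing differs. On the methyl-bearing carbon at nitrogen path, C1 meets N7 and C2 meets C4, and the calculation shows a charge of -0.17 e on C2 at the transition state of the methyl-bearing carbon at nitrogen path and a charge of 0.05 e on C1. On the methyl-bearing carbon at carbon path the partners are swapped, and the optimised structure has a charge of 0.02 e on C1 at the transition state of the methyl-bearing carbon at carbon path and a charge of -0.16 e on C2.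

One last pair of heights goes on the board. The barrier in electronic energy above the separated molecules at B3LYP-D3(BJ)/def2-SVP in the gas phase on the methyl-bearing carbon at nitrogen path, 4.7 kcal/mol, and that on the methyl-bearing carbon at carbon path, 5.4 kcal/mol, are about the same.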